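In `C[Si](C)(C)C[N:5]=[N+:4]=[N-:9].O=[N+]([O-])[CH:6]=[CH2:1]>>C[Si](C)(C)C[N:5]1[N:4]=[N:9][CH2:1][C@@H:6]1[N+](=O)[O-]`, a trimethylsilylmethyl group sits on N5, the end of the azide chain that carries a substituent; N4 is the central nitrogen, with a formal positive charge, and N9 is the bare terminal nitrogen, with a formal negative charge. On the alkene, C6 bears the nitro group and C1 is an unsubstituted methylene end. The step drawn here, read from left to right, is a 1,3-dipolar cycloaddition of an azide to an alkene.

Two bonds form, N5-C6 and N9-C1. C6-C1 drops to a single bond, and N5-N4 drops to a single bond as well. The drawn product holds a ring of five atoms, made up of N5, N4, N9, C1 and C6, and the silyl-bearing group and the nitro group stand on the neighbouring ring atoms N5 and C6.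

At the saddle point the reacting atoms form a ring of five atoms. This saddle point and the minima on both sides were optimised at B3LYP-D3(BJ)/def2-SVP, and B3LYP-D3(BJ)/def2-TZVP and ωB97X-D/def2-TZVP are single points on those geometries. How far apart do the barriers of these three levels lie, and how high is each one? What reaction energy does each level assign to the step?

Energies are given in electronic energy at B3LYP-D3(BJ)/def2-SVP in the gas phase and a barrier is counted from the separated molecules, unless something else is named. One single-point level shares its functional with the geometry's own level, and it comes first: set against B3LYP-D3(BJ)/def2-SVP, B3LYP-D3(BJ)/def2-TZVP//B3LYP-D3(BJ)/def2-SVP raises the barrier, counted from the separated molecules, by 5.7 kcal/mol; both barriers are in electronic energy in the gas phase. Second comes the level whose functional and basis set both differ from those of the geometry's own level: set against B3LYP-D3(BJ)/def2-SVP, ωB97X-D/def2-TZVP//B3LYP-D3(BJ)/def2-SVP raises the barrier, counted from the separated molecules, by 10.1 kcal/mol; both barriers are in electronic energy in the gas phase.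

Now the barriers themselves. On the geometries optimised at B3LYP-D3(BJ)/def2-SVP, the saddle point's and those of the minima on both sides, the barrier in electronic energy above the separated molecules in the gas phase comes to 6.7 kcal/mol at B3LYP-D3(BJ)/def2-SVP, 12.4 kcal/mol at B3LYP-D3(BJ)/def2-TZVP and 16.8 kcal/mol at ωB97X-D/def2-TZVP.

The balance between the two drawn sides remains. At the geometry's own level the step carries a -33.0 kcal/mol reaction energy in electronic energy between the separate, relaxed molecules of the two sides at B3LYP-D3(BJ)/def2-SVP in the gas phase. A single point on these geometries then assigns it a -25.5 kcal/mol reaction energy in electronic energy between the separate, relaxed molecules of the two sides at B3LYP-D3(BJ)/def2-TZVP//B3LYP-D3(BJ)/def2-SVP in the gas phase. The remaining single point assigns it a -32.6 kcal/mol reaction energy in electronic energy between the separate, relaxed molecules of the two sides at ωB97X-D/def2-TZVP//B3LYP-D3(BJ)/def2-SVP in the gas phase.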